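One bond has to be made and one broken in `C=C/[CH:6]=[C:5](c1ccc(C)cc1)\[CH:2]=[CH:8]/[CH3:4]>>C=C[CH2:6]/[C:5](c1ccc(C)cc1)=[CH:2]\[CH:8]=[CH2:4]`: H4-C6 forms and H4-C4 breaks.

As drawn, from left to right, this step is a [1,5]-sigmatropic hydrogen shift.

What is the reactant? `C=C/[CH:6]=[C:5](\[CH:2]=[CH:8]/[CH3:4])c1ccc(C)cc1` is a neutral open chain of seven carbon atoms, with three double bonds alternating with single bonds. Its two ends are a methylene group, in the vinyl group on C6, and the methyl group C4.

What sits at the reacting atoms? C4 bears H4 and two further hydrogens and is bonded to C8. C8 and C2 each bear one hydrogen. C5 bears the para-tolyl group and has no hydrogen. C6 bears one hydrogen and the vinyl group. The double bond between C2 and C8 is drawn cis, with C5 and C4 as the groups that count, and the double bond between C5 and C6 is drawn cis too, with C2 and the vinyl group.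

Which bonds change besides the two to H4? Four carbon-carbon bonds lie along the path from C4 to C6, and all four change order. C4-C8 rises to a double bond. C8-C2 drops to a single bond. C2-C5 rises to a double bond. C5-C6 drops to a single bond. The vinyl group and the para-tolyl group carry none of the bonds that change.

What is new in the product? `[CH2:4]=[CH:8]/[CH:2]=[C:5](\[CH2:6]C=C)c1ccc(C)cc1` is an isomer of the reactant, with the former H4 on C6. C6 is now a methylene link with two hydrogens, set between the vinyl group and C5. The new double bonds C2-C5 and C4-C8 make a diene that has C4 as its methylene end and the para-tolyl group at its other end.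

Counted from the reactant at its lowest located minimum; in this class one molecule passes through the saddle point; all at B3LYP-D3(BJ)/def2-SVP, geometries and harmonic frequencies too, as an ideal gas at 298.15 K and 1 atm. A Gibbs free energy of activation adds to the electronic barrier the changes in zero-point energy, thermal enthalpy and, times minus the temperature, entropy. 37.4 kcal/mol in electronic energy, 35.1 kcal/mol in free energy: a correction of -2.3 kcal/mol. In the 610 reactions counted for this class the median correction is -1.9 kcal/mol, four in five from -2.9 kcal/mol to -1.1 kcal/mol; here it lies inside that range. Taking 1.9 kcal/mol off the electronic barrier of each of these reactions gave the one in free energy to within 1.0 kcal/mol in at least four cases in five: the margin to keep. 37.4 kcal/mol less 1.9 kcal/mol leaves 35.5 kcal/mol; computed: 35.1 kcal/mol; the gap, 0.4 kcal/mol, lies inside the margin.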